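`F[C:7]F.COC[C:1](C)=[CH2:3]>>COC[C@@:1]1(C)[C:7](F)(F)[CH2:3]1`

`F[C:7]F.C[C:1](C1CC1)=[CH2:3]>>C[C@:1]1(C2CC2)[C:7](F)(F)[CH2:3]1`

The two reactions drawn here belong to one class: read from left to right, each is an addition of a singlet carbene to an alkene (cyclopropanation).

One group separates the two drawings: the methoxymethyl member carries a methoxymethyl group on C1, and the cyclopropyl member carries a cyclopropyl ring at that same place. The changed group sits directly on C1, an atom that takes a new bond. In both members the carbene is C7 bearing two fluorine atoms, and the alkene has a bare methylene end, C3, double-bonded to C1, which also holds a methyl group. Two bonds form, C7-C3 and C7-C1, and C3-C1 drops to a single bond. C7 ends up joined to both alkene carbons, so a ring closes. Each product is a cyclopropane with two fluorine atoms on one ring carbon. The methoxymethyl member's product keeps its ether oxygen in the side chain, and the cyclopropyl member's product holds two three-membered rings linked by a single bond.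

The energies at both levels rest on the geometries optimised at B3LYP-D3(BJ)/def2-SVP; gaps of 1.0 kcal/mol or less are left uncalled; the kind of energy and the medium stay the same throughout: electronic energy, in the gas phase; for either member a barrier is the height above the separated molecules.

At M06-2X/def2-TZVP the barrier is 5.1 kcal/mol for the methoxymethyl member and 2.4 kcal/mol for the cyclopropyl member; the gap is 2.7 kcal/mol, and the lower barrier is the cyclopropyl member's.

At ωB97M-V/def2-TZVP, the methoxymethyl member has a barrier of 7.6 kcal/mol and the cyclopropyl member one of 4.9 kcal/mol, a gap of 2.7 kcal/mol with the cyclopropyl member as the lower.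

From M06-2X/def2-TZVP to ωB97M-V/def2-TZVP the methoxymethyl member's barrier moves by +2.5 kcal/mol and the cyclopropyl member's by +2.5 kcal/mol; the gap, the cyclopropyl member's barrier less the methoxymethyl member's, stays at -2.7 kcal/mol: unchanged to the tenth.

Among 104 counted pairs that 75 reactions of the class form, a barrier's move has a median size of 2.3 kcal/mol, a gap's move one of 0.1 kcal/mol, and eight of ten gaps move by no more than 0.2 kcal/mol; 74 of the pairs have a gap that is called at M06-2X/def2-TZVP: at ωB97M-V/def2-TZVP the order is kept in 69 of these, turned round in none and too close to call in 5; this pair is one of those counted.

Turning to a further pair of the class, the estimate of the gap at ωB97M-V/def2-TZVP is the gap at M06-2X/def2-TZVP, to within 0.2 kcal/mol in eight cases of ten; the barriers themselves move at least twice as far: 2.3 kcal/mol in the median against 0.1 kcal/mol; none of these numbers says how accurate either level is.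

Worked on this pair: a move of 0.0 kcal/mol, within the allowance of 0.2 kcal/mol; and the order stands: the lower barrier is the cyclopropyl member's at M06-2X/def2-TZVP and at ωB97M-V/def2-TZVP.

How often such an estimate holds was counted on some computed cases of the class; for further cases it may hold less often.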